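`CC(=O)[N:3]=[S@@:2](c1ccccc1F)[CH2:1][C:5](C)=[CH2:8]`

The question: how high is the barrier of this step, and how does the number depend on the kind of energy and the starting point of the count? In the reactant, sulfur S2 carries the ortho-fluorophenyl group and a double bond to N3, N3 carries the acetyl group, and C1 is the methylene joining S2 to C5; C5 bears a methyl group and the methylene end C8. The step as drawn is `CC(=O)[N:3]=[S@@:2](c1ccccc1F)[CH2:1][C:5](C)=[CH2:8]>>CC(=O)[N:3]([CH2:8][C:5](C)=[CH2:1])[S:2]c1ccccc1F`.

As drawn, from left to right, this step is a [2,3] rearrangement of an allyl sulfilimine to an N-allyl sulfenamide.

C8-N3 forms and C1-S2 breaks, while C5-C1 rises to a double bond and C8-C5 and S2-N3 each drop to a single bond. From these structures the forecaster reasoned that the acetyl group should stabilise the charge-separated sulfur-nitrogen unit and raise the barrier. It reasoned that the methyl group on C5 should lower the barrier by stabilising partial positive charge on the allyl fragment. It thought that the ortho-fluorophenyl group should help too by making sulfur a better leaving group. The forecaster expected the product to lie clearly below the reactant, since a neutral sulfenamide should replace a charge-separated unit and a strong carbon-nitrogen bond should replace a weakish carbon-sulfur bond.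

For all that follows, the level is ωB97M-V/def2-TZVP//B3LYP-D3(BJ)/def2-SVP in the gas phase, the energies are given in electronic energy and a barrier is counted from the reactant at its lowest located minimum, unless something else is named. The calculation finds a barrier that comes to 23.1 kcal/mol above the reactant at its lowest located minimum, in electronic energy at ωB97M-V/def2-TZVP//B3LYP-D3(BJ)/def2-SVP in the gas phase. The blind forecast of 23.0 kcal/mol for the barrier in electronic energy above the reactant at its lowest located minimum at ωB97M-V/def2-TZVP//B3LYP-D3(BJ)/def2-SVP in the gas phase was 0.1 kcal/mol too low, which counts as a hit.

The answer now runs through the other kinds of energy. The first correction brings a barrier that comes to 21.8 kcal/mol above the reactant at its lowest located minimum, in electronic energy with zero-point energy at ωB97M-V/def2-TZVP//B3LYP-D3(BJ)/def2-SVP in the gas phase. Then comes a barrier that comes to 21.7 kcal/mol above the reactant at its lowest located minimum, in enthalpy at ωB97M-V/def2-TZVP//B3LYP-D3(BJ)/def2-SVP in the gas phase. The step to free energy yields a barrier that comes to 21.7 kcal/mol above the reactant at its lowest located minimum, in free energy (harmonic, 1 atm) at ωB97M-V/def2-TZVP//B3LYP-D3(BJ)/def2-SVP in the gas phase. The treatment of the low modes gives a barrier that comes to 21.9 kcal/mol above the reactant at its lowest located minimum, in free energy (low modes after Grimme, 1 atm) at ωB97M-V/def2-TZVP//B3LYP-D3(BJ)/def2-SVP in the gas phase.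

The standard state of a free energy for a dissolved species is the fixed concentration at which that species is taken to stand. Changing to that standard state brings a barrier that comes to 21.7 kcal/mol above the reactant at its lowest located minimum, in free energy (harmonic, 1 M) at ωB97M-V/def2-TZVP//B3LYP-D3(BJ)/def2-SVP in the gas phase. With the low modes treated as well, the answer is a barrier that comes to 21.9 kcal/mol above the reactant at its lowest located minimum, in free energy (low modes after Grimme, 1 M) at ωB97M-V/def2-TZVP//B3LYP-D3(BJ)/def2-SVP in the gas phase.

The starting point of the count comes next. The minimum at the reactant end of the path is a zero of its own, and from it the calculation has a barrier that comes to 23.1 kcal/mol above the minimum at the reactant end of the path, in electronic energy at ωB97M-V/def2-TZVP//B3LYP-D3(BJ)/def2-SVP in the gas phase.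

Where does the step lead? The step ends at a reaction energy of -23.9 kcal/mol between the reactant and the product, each at its lowest located minimum, in electronic energy at ωB97M-V/def2-TZVP//B3LYP-D3(BJ)/def2-SVP in the gas phase. The path has a reaction energy of -20.9 kcal/mol between the minima at the two ends of the path, in electronic energy at ωB97M-V/def2-TZVP//B3LYP-D3(BJ)/def2-SVP in the gas phase. The same path shows a reaction energy of -26.6 kcal/mol between the minima at the two ends of the path, in electronic energy at B3LYP-D3(BJ)/def2-SVP in the gas phase. The blind forecast of -22.0 kcal/mol for the reaction energy in electronic energy between the reactant and the product, each at its lowest located minimum at ωB97M-V/def2-TZVP//B3LYP-D3(BJ)/def2-SVP in the gas phase was 1.9 kcal/mol too high, which counts as a hit.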